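A: The forecaster could see the structures and the list of bonds that change, and it could see no number from any calculation. The step as drawn is `O([C@]([O-:5])(c1c(c(no1)-c1ccc(OC)cc1)-c1ccc(cc1)Cl)[NH2+:4]CCC)CC(F)(F)F.c1cc[c:3](=[O:9])[nH:6]c1>>FC(F)(CO[C@]([NH:4]CCC)([OH:5])c1onc(c1-c1ccc(Cl)cc1)-c1ccc(cc1)OC)F.[c:3]1([OH:9])cccc[n:6]1`

B: What can be read off that drawing?

A: The drawing shows a proton relay by way of 2-pyridone which converts a zwitterionic tetrahedral adduct into the neutral form.

B: Where do the formal charges sit?

A: N4 bears the positive charge and O5 the negative one. Both are bonded to one tetrahedral carbon, which also bears the trifluoroethoxy group and a five-membered ring. That ring carries a methoxyphenyl group and a chlorophenyl group, and N4 carries a propyl chain. The partner is a six-membered ring, with H6 on N6 and O9 on C3.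

B: And the bonds that change?

A: O5-H6 and H4-O9 form, while N4-H4 and N6-H6 break. In the products, the former H6 sits on O5 and the former H4 sits on O9.

B: What did the forecaster make of the energy?

A: The forecaster thought a charge-separated adduct would be very high in energy. It expected neutralising that adduct to be strongly downhill. The forecaster reasoned that this driving force and a preorganised relay would make the climb easy.

B: And the two breaking bonds at the transition state?

A: The forecaster reasoned that O5 would supply the driving force, so N6-H6 should be clearly stretched. It reasoned that O9 would become strongly basic only once the pyridone had begun to lose H6, so N4-H4 should be stretched less.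

B: Now the calculation. What stands behind it?

A: Both energies and geometries come from OrbMol v2, a neural network potential. Throughout, the zero is the minimum at the start of the path, with gas-phase electronic energy, save where noted; at the start of the path the molecules form a single complex.

B: How high is the climb?

A: The step has a barrier of 5.4 kcal/mol. The blind guess of 2.5 kcal/mol for the barrier was 2.9 kcal/mol too low. The path started from one initial conformer.

B: What about the reaction energy?

A: The calculation arrives at a -2.2 kcal/mol reaction energy, from start to end of the path, where the products remain together as one complex. At this level and from this zero, the step is less downhill than the forecaster expected.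

B: What geometry do the forming bonds have?

A: The computed saddle point shows O5-H6 at 1.39 Å at the transition state and H4-O9 at 1.17 Å at the transition state. The finished bonds show O5-H6 measuring 1.00 Å at the path's end and H4-O9 at 0.99 Å in the path's last minimum.

B: How far has each bond changed at the saddle point?

A: Here, the bond orders are Wiberg's, from GFN2-xTB. The forming bonds show a bond order of 0.24 for O5-H6 in the transition state and a bond order of 0.49 for H4-O9. The breaking bonds show a bond order of 0.38 for N4-H4 and a bond order of 0.64 for N6-H6. The carbon-oxygen bond of the pyridone shows a bond order of 1.31 for O9-C3.

B: Then give me the lengths of the breaking bonds, beginning with the proton on N4.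

A: The geometries give N4-H4 of length 1.06 Å at the reactant end and N4-H4 at 1.34 Å in the transition structure. The forecast of 1.12 Å for N4-H4 came out 0.22 Å too short.

B: And the proton on the pyridone nitrogen?

A: The geometries there give an N6-H6 length of 1.04 Å at the reactant end of the path and N6-H6 at 1.13 Å at the saddle. The forecast of 1.25 Å for N6-H6 came out 0.12 Å too long. The potential approximates ωB97M-V with def2-TZVPD. To agree with DFT on steps of this kind, the energy of the saddle point was lowered by three tenths of a kcal/mol.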